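When one saddle point carries several barrier numbers, which of them is "the barrier"?

Start with the drawing, before any number: `C[CH2:7][OH:6].Clc1ccc([C:3](C2CC2)=[O:5])cc1>>C[CH:7]=[O:6].Clc1ccc([C@@H:3](C2CC2)[OH:5])cc1`. In the first molecule, C7 carries a methyl group, H7 and O6, and O6 carries H6. In the second molecule, C3 is double-bonded to O5 and also bears a three-membered carbon ring and a benzene ring with chlorine at the opposite ring position. Reading across the arrow, H7-C3 forms and H6-O5 forms, while H7-C7 breaks and O6-H6 breaks. C7-O6 rises to a double bond, and C3-O5 drops to a single bond.

As drawn, from left to right, this step is an uncatalysed transfer of two hydrogens from an alcohol to a carbonyl group.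

Now imagine having only these structures. The forecaster pictured both hydrogens crossing in one cyclic event. With no metal present, the carbonyl group should be only weakly electrophilic. The forecaster concluded that the transfer would be difficult. For the energy balance, the forecaster reasoned that the ketone would lose its conjugation when C3 became tetrahedral. It reasoned that the aldehyde would gain no comparable conjugation. The products should therefore lie above the reactants.

Here is the convention for the energies: unless something else is named, barriers are counted from the separated molecules and given in electronic energy, in the gas phase, at ωB97M-V/def2-TZVP//B3LYP-D3(BJ)/def2-SVP. The calculation then gives a barrier of 30.5 kcal/mol in electronic energy above the separated molecules at ωB97M-V/def2-TZVP//B3LYP-D3(BJ)/def2-SVP in the gas phase.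

The blind forecast of 45.0 kcal/mol for the barrier in electronic energy above the separated molecules at ωB97M-V/def2-TZVP//B3LYP-D3(BJ)/def2-SVP in the gas phase was 14.5 kcal/mol too high.

Next, ask where the count starts. The two partners can also settle into a complex, and that complex offers a second zero. That second zero gives a barrier of 38.4 kcal/mol in electronic energy above the complex of the two partners at ωB97M-V/def2-TZVP//B3LYP-D3(BJ)/def2-SVP in the gas phase. The distance between the two zeros can also be read on the level that supplied the geometries: counted from the complex of the two partners the barrier in electronic energy at B3LYP-D3(BJ)/def2-SVP in the gas phase is 12.2 kcal/mol higher than counted from the separated molecules.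

The depth of the complex is no sharp number here: in a double-zeta basis close partners borrow each other's basis functions, and that lowers both the complex and the transition state by a few kcal/mol against the separated molecules.

Now keep the geometries and change only the method. With the saddle point and the minima on both sides kept as optimised at B3LYP-D3(BJ)/def2-SVP, the barrier in electronic energy above the separated molecules in the gas phase comes to 22.1 kcal/mol at B3LYP-D3(BJ)/def2-SVP, 32.8 kcal/mol at B3LYP/6-31G(d), 28.6 kcal/mol at M06-2X/6-31G(d), 25.2 kcal/mol at ωB97X-D/def2-SVP and 30.5 kcal/mol at ωB97M-V/def2-TZVP. The same row can be read as shifts, starting with this one: from B3LYP-D3(BJ)/def2-SVP to B3LYP/6-31G(d)//B3LYP-D3(BJ)/def2-SVP the barrier, counted from the separated molecules, rises by 10.7 kcal/mol; both barriers are in electronic energy in the gas phase. The next entry reads the same way: from B3LYP-D3(BJ)/def2-SVP to M06-2X/6-31G(d)//B3LYP-D3(BJ)/def2-SVP the barrier, counted from the separated molecules, rises by 6.5 kcal/mol; both barriers are in electronic energy in the gas phase. The last shift belongs to the remaining method: from B3LYP-D3(BJ)/def2-SVP to ωB97X-D/def2-SVP//B3LYP-D3(BJ)/def2-SVP the barrier, counted from the separated molecules, rises by 3.1 kcal/mol; both barriers are in electronic energy in the gas phase.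

The continuum models come at the end of this survey. Take acetonitrile: going from the gas phase to a conductor-like polarizable continuum model of acetonitrile at B3LYP-D3(BJ)/def2-SVP, in electronic energy, raises the barrier, counted from the separated molecules, by 2.5 kcal/mol; likewise, going from the gas phase to the SMD (solvation model based on density) continuum model of acetonitrile at B3LYP-D3(BJ)/def2-SVP, in electronic energy, raises the barrier, counted from the separated molecules, by 2.0 kcal/mol. Then take toluene: going from the gas phase to a conductor-like polarizable continuum model of toluene at B3LYP-D3(BJ)/def2-SVP, in electronic energy, raises the barrier, counted from the separated molecules, by 1.4 kcal/mol; likewise, going from the gas phase to the SMD (solvation model based on density) continuum model of toluene at B3LYP-D3(BJ)/def2-SVP, in electronic energy, raises the barrier, counted from the separated molecules, by 1.6 kcal/mol.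

So where does the step lead? The path has a reaction energy that comes to 6.9 kcal/mol in electronic energy between the minima at the two ends of the path at B3LYP-D3(BJ)/def2-SVP in the gas phase. The step shows a reaction energy that comes to 4.8 kcal/mol in electronic energy between the minima at the two ends of the path at ωB97M-V/def2-TZVP//B3LYP-D3(BJ)/def2-SVP in the gas phase. The calculation finds a reaction energy that comes to 6.5 kcal/mol in electronic energy between the separate, relaxed molecules of the two sides at ωB97M-V/def2-TZVP//B3LYP-D3(BJ)/def2-SVP in the gas phase.

The blind forecast of 6.0 kcal/mol for the reaction energy in electronic energy between the separate, relaxed molecules of the two sides at ωB97M-V/def2-TZVP//B3LYP-D3(BJ)/def2-SVP in the gas phase was 0.5 kcal/mol too low, which counts as a hit.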